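`[H]/N=C\C(N)[NH:9][CH:3]=O>>[H]/N=C\C(N)[N:9]=[C:3]=O.[H][H]` is the first reaction, and `[H]/N=[C:12](/N(C)N)[C:1](=[O:4])[NH:5]O>>[O+:4]#[C-:1].[H]/N=[C:12](/N(C)N)[NH:5]O` is the second reaction. I read these two the way I read any scheme, starting at the named atoms. In the first reaction, N9 is the nitrogen of a formamide group: it bears the hydrogen H9, the carbonyl carbon C3 and one carbon of the chain. C3 is that carbonyl carbon, double bonded to an oxygen with no label and single bonded to its own hydrogen, H3. The two named hydrogens stand on neighbouring heavy atoms, H9 on N9 and H3 on C3. In the second reaction, C1 is a carbonyl carbon and O4 is its oxygen. N5 is the nitrogen on one side of C1; it carries one hydrogen and a hydroxyl group, and that end of the molecule is a hydroxamic acid. C12 is the carbon on the other side of C1: it has a double bond to an imine nitrogen bearing one hydrogen, and a single bond to a nitrogen bearing a methyl group and an amino group.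

Now the whole molecules. Neither reactant holds a ring. In the reactant of the first reaction, the carbon bonded to N9 also carries an amino group, one hydrogen and an imine carbon, and that imine carbon has a hydrogen of its own and a double bond to a nitrogen with one hydrogen. That makes seven heavy atoms. A count off the drawing gives seven bonds to hydrogen as well: one on the imine nitrogen, one on the imine carbon, one on the carbon between the imine and N9, two on the amino group, and then H9 and H3. The reactant of the second reaction has nine heavy atoms. Its drawing gives eight bonds to hydrogen: one on the imine nitrogen, one on N5, one on the hydroxyl oxygen, three on the methyl group and two on the amino group.

What changes in the first reaction stands at the formamide group. N9-H9 breaks. C3-H3 breaks. H9-H3 forms, the new bond between the two departing hydrogens. N9-C3 rises to a double bond. The oxygen on C3 stays double bonded, and the formamide group has become an isocyanate: C3 now has two neighbours, N9 and the oxygen, and carries no hydrogen. N9 keeps its bond to the chain. The amino group and the imine come through the drawing unchanged. At the end there are two molecules where there was one, the isocyanate and a hydrogen molecule. At the transition state the reacting atoms form a ring of four atoms: N9, H9, H3 and C3.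

What changes in the second reaction stands around C1. C1-C12 breaks. N5-C1 breaks. N5-C12 forms, the new bond joining the nitrogen of the hydroxamic acid straight to the imine carbon. The carbonyl unit is lifted out from between its two neighbours, and they close up on each other. C1-O4, a double bond in the reactant, is drawn as a triple bond in the product, and carbon monoxide goes off with a formal minus on C1 and a formal plus on O4. C12 ends bonded to three nitrogens: the imine nitrogen, the nitrogen with the methyl and amino groups, and N5. N5 keeps its hydrogen and its hydroxyl group. At the transition state three of the four named atoms, C1, C12 and N5, form a ring, and C1-O4 lies outside it.

Set side by side, the two drawings share a count: in each, two bonds break, one forms, and one more changes its order. Each ends with a two-atom molecule beside a fragment that keeps the imine. The drawings part on which atoms go. In the first reaction the two atoms that leave are hydrogens, the new bond lies between them, and the chain of heavy atoms stays whole from end to end. In the second reaction the atoms that leave are a carbon and an oxygen out of the middle of the chain, and the new bond lies in the fragment that remains. The groups on show differ as well: a formamide and an amino group on one side, a hydroxamic acid and a nitrogen bonded to a nitrogen on the other.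

Across the two schemes, in the first reaction a hydrogen is among the atoms whose bonds form or break, in the second reaction none is; both start from one molecule and end as more than one; the two are paired because their electronic barriers lie within 5.0 kcal/mol, their heavy atoms within three, they share no molecule and are not of one class. Each barrier is counted from the minimum at the reactant end of the path; all stand at ωB97M-V/def2-TZVP on geometries from B3LYP-D3(BJ)/def2-SVP in the gas phase. A frequency calculation at B3LYP-D3(BJ)/def2-SVP gives the zero-point and thermal terms; the temperature is 298.15 K. The barrier of the first reaction, kind by kind, in kcal/mol: 84.3 (electronic energy), 77.4 (with zero-point energy), 77.6 (enthalpy), 76.4 (free energy, harmonic, 1 atm), 76.9 (free energy, low modes after Grimme, 1 M). From electronic energy to free energy, the second reaction's barrier in kcal/mol reads 82.6 (electronic energy), 79.8 (zero-point energy added), 79.6 (enthalpy), 80.3 (free energy, harmonic, 1 atm), 80.1 (free energy, low modes after Grimme, 1 M).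

Back at the drawings, each left side holds one neutral molecule. A move of the standard state from 1 atm to 1 M changes neither free-energy barrier: one species goes in and one saddle point comes out in each reaction. What is left of the last step once the standard state is set aside, about +0.5 in the first reaction and about -0.1 kcal/mol in the second, is the low modes' treatment after Grimme.

In electronic energy the first reaction's barrier is the higher by 1.7 kcal/mol; in free energy (low modes after Grimme, 1 M) the second reaction's is, by 3.2 kcal/mol: the order has turned round. Zero-point energy gives -4.1, the step to enthalpy +0.4, the step to free energy -1.9 and the last step +0.7 kcal/mol to the first reaction's barrier less the second's: in sum -4.9 kcal/mol, from +1.7 kcal/mol in electronic energy to -3.2 kcal/mol in free energy (low modes after Grimme, 1 M); a plus raises the first reaction's barrier against the second's. The largest of the four parts is that of zero-point energy; that step leads in 81 of every 100 pairs of this kind (a hydrogen at the changing bonds in one reaction alone; both from one molecule to more than one) drawn as this one is, computed alike, in which one step leads at all; the parts of zero-point energy and of the last step have opposite signs. With zero-point energy the first reaction's barrier changes by -6.9 and the second reaction's by -2.8 kcal/mol: the lower step, by 4.1 kcal/mol, is the first reaction's.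

C3-H3 sits at the formamide end of the reactant as drawn, joining the carbonyl carbon to its one hydrogen. The first reaction has seven modes above 2,500 cm-1 in the reactant and five at the saddle point; the second has eight and eight; in both the first count equals the number of bonds to hydrogen atoms; the first reaction has two such modes fewer at its saddle point and two bonds to hydrogen that break, C3-H3 and N9-H9; the second reaction has none fewer and none that breaks. Taking the bonds to hydrogen in both drawings apart from everything else, the modes above 2,500 cm-1 move the first reaction's barrier by -9.4 and the second's by -0.3 kcal/mol: the first reaction's part is the lower by 9.1 kcal/mol; all other modes together move the first's by +2.5 and the second's by -2.5 kcal/mol. For the formamide and the hydroxamic acid, the zero-point step is the lower where a hydrogen is among the atoms whose bonds form or break, as in 82 of 100 pairs of this kind; here every pair of the kind is counted, whichever step leads, and only the two zero-point steps are compared. The modes above 2,500 cm-1 are the stretches of the bonds to hydrogen; in the first reaction the two bonds to hydrogen that break have no such stretch at the saddle point, and these stretches' zero-point energy comes off the barrier; all other modes together take back 5.0 kcal/mol of the 9.1 kcal/mol that the modes above 2,500 cm-1 put between the two zero-point steps.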